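On seeing the structures, the forecaster thought of a nucleophilic opening of an epoxide by an alkoxide. As drawn, an anionic oxygen on a tertiary carbon meets a three-membered ring of two carbons and one oxygen, one ring carbon bearing a trifluoromethyl group and the other being a methylene. In the labelled reaction `CC(C)(C)[O-:3].FC(F)(F)[C@@H]1[CH2:2][O:1]1>>CC(C)(C)[O:3][CH2:2][C@@H](C(F)(F)F)[O-:1]` the bond O3-C2 forms and the ring bond C2-O1 breaks, which leaves the negative formal charge on O1 in the product `CC(C)(C)OC[C@H]([O-])C(F)(F)F`.

The forecaster reasoned that the trifluoromethyl group would stabilise the alkoxide emerging at O1, and that this should bring the barrier down relative to a plain alkyl epoxide. Against this, the forecaster argued that the three methyl groups of the nucleophile would make its approach to C2 demanding, and that a well solvated anion in a polar protic medium should react reluctantly. The forecaster thought that the opening of the small ring would keep the climb within bounds, since only a partial loosening of the ring bond should be needed. For the geometry, the forecaster pictured the breaking ring bond as moderately stretched and expected the forming bond to be still long, somewhat longer than the breaking one. The forecaster concluded that the transition state would be central.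

Before any number, the names need fixing: partner A is `CC(C)(C)[O-:3]`, which bears O3, and partner B is `FC(F)(F)[C@@H]1[CH2:2][O:1]1`, which bears O1 and C2. The optimised saddle point is best approached through its geometry, beginning with the forming bond. It has an O3-C2 distance of 2.21 Å at the transition state, against an O3-C2 distance of 1.42 Å at the product end of the path. On that length, the blind forecast of 2.05 Å for O3-C2 at the transition state was 0.16 Å too short. The ring bond comes next. The calculation finds a C2-O1 distance of 1.72 Å, to be set beside a C2-O1 distance of 1.44 Å at the reactant end of the path. The blind forecast of 1.98 Å for C2-O1 at the transition state was 0.26 Å too long. The three reacting atoms define an angle O3-C2-O1 of 162° at the transition state.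

How far the bonding has changed at this geometry is a separate question, and it needs a convention: bond orders are Wiberg bond orders in the IAO basis and charges are IAO charges, at B3LYP-D3(BJ)/ma-def2-SVP (with p functions on hydrogen). In these terms the saddle point carries an O3-C2 bond order of 0.24 at the transition state and a C2-O1 bond order of 0.62. Expressed as progress, O3-C2 has made 25% of its change in bond order, and C2-O1 has made 36% of its change in bond order. For the pair, the two forming and breaking bonds have made 30% of their change in bond order on average. Concerning the position along the path, the blind forecast that the transition state would be central does not hold: this is an early transition state. The charges give a further reading of the same point. The attacking oxygen goes from a charge of -1.02 e on O3 at the reactant end of the path to a charge of -0.86 e on O3 at the transition state. The ring oxygen goes from a charge of -0.44 e on O1 at the reactant end of the path to a charge of -0.63 e on O1 at the transition state. Between the fragments, partner A has given up 0.20 e of charge at the transition state.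

The energies require their own convention, stated once: unless something else is named, an energy here is an electronic energy at ωB97M-V/def2-TZVP on geometries from B3LYP-D3(BJ)/ma-def2-SVP (with p functions on hydrogen) in a conductor-like polarizable continuum model of methanol, and a barrier is counted from the complex of the two partners; the geometries were optimised in that medium too. What it costs to bring each fragment into its saddle-point shape can be asked separately, and the electronic distortion energy of partner A at B3LYP-D3(BJ)/ma-def2-SVP (with p functions on hydrogen) in a conductor-like polarizable continuum model of methanol, 0.2 kcal/mol, is smaller than that of partner B, 13.8 kcal/mol. Set against these costs is an electronic interaction energy of -8.0 kcal/mol between the two distorted partners at the transition state at B3LYP-D3(BJ)/ma-def2-SVP (with p functions on hydrogen) in a conductor-like polarizable continuum model of methanol. The ring opening as a whole has a reaction energy in electronic energy between the minima at the two ends of the path at ωB97M-V/def2-TZVP//B3LYP-D3(BJ)/ma-def2-SVP (with p functions on hydrogen) in a conductor-like polarizable continuum model of methanol that comes to -35.3 kcal/mol. What remains is the height of the saddle point, and here the choice of functional deserves a look, with the geometries unchanged. One hybrid functional yields a barrier in electronic energy above the complex of the two partners at B3LYP-D3(BJ)/def2-TZVP//B3LYP-D3(BJ)/ma-def2-SVP (with p functions on hydrogen) in a conductor-like polarizable continuum model of methanol that comes to 6.8 kcal/mol. A second yields a barrier in electronic energy above the complex of the two partners at M06-2X/def2-TZVP//B3LYP-D3(BJ)/ma-def2-SVP (with p functions on hydrogen) in a conductor-like polarizable continuum model of methanol that comes to 11.8 kcal/mol. The reference method of this discussion returns a barrier in electronic energy above the complex of the two partners at ωB97M-V/def2-TZVP//B3LYP-D3(BJ)/ma-def2-SVP (with p functions on hydrogen) in a conductor-like polarizable continuum model of methanol that comes to 9.6 kcal/mol. Against that value, the blind forecast of 17.0 kcal/mol for the barrier in electronic energy above the complex of the two partners at ωB97M-V/def2-TZVP//B3LYP-D3(BJ)/ma-def2-SVP (with p functions on hydrogen) in a conductor-like polarizable continuum model of methanol was 7.4 kcal/mol too high.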